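`C[N+:3](=[CH2:5])[C-:4](c1ccco1)[CH:10]=[C:6](C)[CH3:2]`

As drawn, N3 carries a methyl group and the methylene carbon C5; C4 carries a furan ring, joined through the ring carbon next to oxygen; and C6 carries two methyl groups, one of which is C2, the carbon bearing H2: `C[N+:3](=[CH2:5])[C-:4](c1ccco1)[CH:10]=[C:6](C)[CH3:2]>>C[N:3]([CH3:5])/[C:4](c1ccco1)=[CH:10]\[C:6](C)=[CH2:2]`. The step drawn here, read from left to right, is a [1,6] shift of hydrogen from a methyl group, cis to the dipole on the far carbon of the vinyl group, to the methylene end of a vinyl azomethine ylide, giving an N-methyl-1-aminodiene.

The reactant is overall neutral and bears formal charges, plus on N3 and minus on C4. In it, N3 is double-bonded to C5, and C10, which bears one hydrogen, is double-bonded to C6. Four atoms, C6, C10, C4 and N3, link C2 to C5. The product bears no formal charges: it is an amine whose nitrogen N3 carries two methyl groups and C4, and its carbons C4, C10, C6 and C2 make up the diene, with the furan ring on C4. H2 passes from C2 to C5: H2-C5 forms and is new on the product side, while H2-C2 breaks and is gone. C5 is now a methyl carbon, and C2 is a methylene end. N3-C5 drops to a single bond, and C6-C10 drops to a single bond. C2-C6 rises to a double bond, and C10-C4 rises to a double bond. Across C10-C4 the drawing places N3 cis to C6 and the furan ring trans to it.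

One set of geometries, optimised at B3LYP-D3(BJ)/def2-SVP, serves both levels; reaction energies are differences between the reactant and the product, each at its lowest located minimum; electronic energies in the gas phase are used throughout. For this step the calculation gives a reaction energy of -16.9 kcal/mol at B3LYP-D3(BJ)/def2-SVP and of -21.6 kcal/mol at ωB97M-V/def2-TZVP: a shift of -4.7 kcal/mol. Within the class, over 127 counted steps, shifts run from -5.7 kcal/mol to -3.3 kcal/mol in eight cases of ten, with a median of -4.5 kcal/mol; this step, one of those counted, lies inside that span. For a further step of this class, take 4.5 kcal/mol off its reaction energy at B3LYP-D3(BJ)/def2-SVP to estimate the one at ωB97M-V/def2-TZVP, allowing 1.2 kcal/mol, that span's farthest reach from its median; such a margin covers the move from one level to the other and says nothing of the error left at the second. This step by the rule: -16.9 kcal/mol less 4.5 kcal/mol comes to -21.4 kcal/mol, where ωB97M-V/def2-TZVP gives -21.6 kcal/mol; the two values lie 0.2 kcal/mol apart, inside the margin; the rule aside, 4.7 kcal/mol separates the value at B3LYP-D3(BJ)/def2-SVP from the value at ωB97M-V/def2-TZVP.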